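`[CH:5]#[N+:4][NH-:7].FC(F)(F)c1ccc([C:3]#[CH:9])cc1`

How far along its path does the saddle point of this step lie, and where does that place the step among its like?

The ring of atoms in which the bonds change has five members at the saddle point, running C3, C5, N4, N7, C9 and back to C3, and the reaction as drawn is `[CH:5]#[N+:4][NH-:7].FC(F)(F)c1ccc([C:3]#[CH:9])cc1>>FC(F)(F)c1ccc(-[c:3]2[cH:5][n:4][nH:7][cH:9]2)cc1`. The step drawn here, read from left to right, is a 1,3-dipolar cycloaddition of a nitrile imine to an alkyne.

One molecule, `[CH:5]#[N+:4][NH-:7]`, is the parent nitrile imine, a chain of three heavy atoms. C5 carries one hydrogen and is joined to N4 by a triple bond. N4 carries the formal positive charge and no hydrogen. N7 is joined to N4 by a single bond and carries one hydrogen and the formal negative charge. The two ends of this chain are C5 and N7.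

The other molecule, `[CH:9]#[C:3]c1ccc(C(F)(F)F)cc1`, is a terminal alkyne. C9 is the end of its triple bond and carries one hydrogen. C3 is the inner alkyne carbon and carries a benzene ring, and that ring holds a trifluoromethyl group in the para position. This group is bonded to none of the reacting atoms.

Two bonds form. C5-C3 forms between the carbon end of the nitrile imine and the alkyne carbon that bears the aryl group. N7-C9 forms between the nitrogen end and the alkyne carbon that bears hydrogen. No bond breaks, and every atom of both molecules stays in the product, `FC(F)(F)c1ccc(-[c:3]2[cH:5][n:4][nH:7][cH:9]2)cc1`, which is a pyrazole with its aryl group on carbon. C5-N4 and C3-C9 are drawn as triple bonds in the reactants and as bonds of the pyrazole ring in the product, and N4-N7 belongs to that ring as well.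

In the product N7 is the ring nitrogen that carries hydrogen, and N4 is the bare nitrogen beside it. C5 and C9 each keep their hydrogen and stand on either side of C3, which keeps the benzene ring. At the reacting atoms, then, the one substituent is the aryl group on C3. C5, N7 and C9 bear hydrogen, and N4 bears neither hydrogen nor any group.

A bond's progress is the share made of its change in Wiberg bond order from end to end of the path; the energies, electronic, in the gas phase, at B3LYP-D3(BJ)/def2-SVP, count from the complex of the two partners. 11.0 kcal/mol is the barrier, -105.4 kcal/mol the reaction energy. The saddle point has C5-C3 at 2.36 Å (bond order 0.22) and N7-C9 at 2.34 Å (bond order 0.23). At the saddle point the two forming bonds have come 17% of their way on the mean; its class, 149 steps computed alike, has a median of 15%, with eight of ten from 13% to 17%: this step lies at the upper edge of that span. Up to a reaction energy of -107.9 kcal/mol, their median, these steps make up the more downhill half, with saddle points at a median of 14%; the other half at 16%: in this class the two halves do not part clearly; this step is of the less downhill half. Three classes, computed alike and ordered by their median reaction energies, each with that median and, behind it, the median of how far the bonds have come at its saddle points: this step's class, 149 steps: -107.9 kcal/mol, 15%; a 4 pi electrocyclic ring closure of a pentadienyl cation, 43 steps: -19.5 kcal/mol, 29%; a cheletropic loss of carbon monoxide from a cyclic ketone to a diene, 333 steps: +28.4 kcal/mol, 58%.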